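Put yourself in the forecaster's seat, with nothing but the drawn structures in front of you. The forecaster thought at once of a shift of a carbon group from one atom to its neighbour. Here is the reaction with its labels: `C=[C:9](O)[CH:6](O)[C-:5]=[NH2+:7]>>C=[C:9](O)/[C:5]([NH2:7])=[CH:6]/O`.

Read the reactant with me. C5 is drawn with a negative formal charge and a double bond to N7, which carries the positive one. Next to C5 sits C6, which bears a hydroxyl group, one hydrogen and the carbon C9. C9 itself carries a hydroxyl group and a terminal methylene end. What has to happen? C9-C6 breaks and C9-C5 forms. C5-N7 drops to a single bond, and C5-C6 rises to a double bond. Three atoms do the work, C5, C6 and C9, so the reacting atoms make a ring of three at the top of the path.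

How did the forecaster argue from there? The forecaster pictured C5 as a carbene carbon with a vacant orbital that the lone pair on nitrogen helps to fill. It reasoned that the double bond at the migrating carbon could feed electrons into that vacant orbital and hold a bridged arrangement in place. It thought that the hydroxyl group on C6 would help to loosen the old bond. The forecaster argued that these features should make the passage easy. It held that the amino group would tame the carbene carbon and push the barrier up somewhat. The forecaster judged that turning a carbene into a conjugated product should release a good deal of energy, so it expected the top of the path to come before the bridge is symmetric. The old bond was expected to be stretched only partway, and the new bond was expected to be still long. In the forecaster's view the forming bond would trail the breaking one, and the transition state would therefore be early.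

Now to what the calculation gives, geometry first. Where does C9 stand at the saddle point? The calculation places C9-C5 at 1.70 Å and C9-C6 at 1.70 Å at the transition state. For the end points it gives C9-C6 measuring 1.52 Å at the reactant end of the path and C9-C5 measuring 1.47 Å at the product end of the path. The motion across the top is marked by a single imaginary frequency of 446i cm-1.

How far have the bonds changed there? A word on terms: by bond order is meant the Wiberg bond order in the IAO basis, by charge the IAO charge, at B3LYP-D3(BJ)/def2-SVP. The calculation finds a bond order of 0.60 for C9-C5 at the transition state and a bond order of 0.61 for C9-C6. By these bond orders, the guess that the forming bond would trail the breaking one does not hold. The two bonds that flank the bridge come out with a bond order of 1.33 for C5-N7 and a bond order of 1.22 for C5-C6. Counted as progress, on average the two forming and breaking bonds stand at 46% of their change in bond order.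

And how high is the climb? One convention before any energy: energies are given in electronic energy at ωB97M-V/def2-TZVP//B3LYP-D3(BJ)/def2-SVP in the gas phase, unless something else is named, and a barrier is counted from the minimum at the reactant end of the path. The calculation gives a barrier of 29.6 kcal/mol in electronic energy above the minimum at the reactant end of the path at ωB97M-V/def2-TZVP//B3LYP-D3(BJ)/def2-SVP in the gas phase. Across the whole step it gives a reaction energy of -32.9 kcal/mol in electronic energy between the minima at the two ends of the path at ωB97M-V/def2-TZVP//B3LYP-D3(BJ)/def2-SVP in the gas phase.

That leaves the guesses, one by one. On the height of the climb, the blind forecast of 18.0 kcal/mol for the barrier in electronic energy above the minimum at the reactant end of the path at ωB97M-V/def2-TZVP//B3LYP-D3(BJ)/def2-SVP in the gas phase came out 11.6 kcal/mol too low. On the bond that forms, the blind forecast of 2.10 Å for C9-C5 at the transition state came out 0.40 Å too long. On the bond that breaks, the forecast of 1.80 Å for C9-C6 came out 0.10 Å too long, which counts as a hit. On the place of the saddle point along the path, the blind forecast that the transition state would be early does not hold: the saddle point is central.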